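Here is the problem as it is set. Take the step `C=[C:9](C#N)[C:6](=[O:1])[N:5](C)C>>[O+:1]#[C-:6].C=[C:9](C#N)[N:5](C)C`, in which the reactant `C=C(C#N)C(=O)N(C)C` gives `[C-]#[O+]` and `C=C(C#N)N(C)C`. How high is the barrier above the reactant, and what is the reaction energy?

The RGD1 data set gives the saddle point and the energies: electronic energies at B3LYP-D3/TZVP in the gas phase, each side as the set optimised it, each molecule on its own. Ours, on the set's geometries, are the bond orders (Wiberg, IAO basis) and the IAO charges, at B3LYP-D3(BJ)/def2-SVP. The set assigned the saddle point to this reaction with a trained classifier, and it reports no path followed from it at a DFT level.

Now look at the drawing with me. In the reactant, C6 sits between C9 and N5 and carries O1. In the products, C6 and O1 are a molecule of their own, and N5 is bonded to C9. Which bonds change? N5-C9 forms, C6-C9 breaks and N5-C6 breaks. What shape does that give the saddle point? N5, C6 and C9 make a ring of three atoms.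

What would you guess without a computer? The forecaster pictured the nitrogen bridging the two carbons, with its lone pair expected to reach toward C9. It reasoned that the cyano group on C9 should help the incoming nitrogen. The forecaster argued that expelling the carbonyl fragment with a group migration should be costly, and it thought the cyano group would ease the cost somewhat. It expected C6-C9 to be stretched a good deal and N5-C9 to be long but forming.

Turn to the geometry of the ring. The calculation gives lengths of 1.72 Å for N5-C9 and 1.80 Å for C6-C9 and 1.60 Å for N5-C6 at the transition state. On the new bond: the forecast of 1.85 Å for N5-C9 is 0.13 Å longer than the calculated value and counts as a hit. On the bond from the carbonyl carbon to C9: the forecast of 2.05 Å for C6-C9 is 0.25 Å longer than the calculated value.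

How are the three ring bonds doing in bond order? The three forming and breaking bonds have made 42% of their change in bond order on average, and this is a central transition state.

How high is the climb? The calculation gives a barrier above the reactant that comes to 95.2 kcal/mol. On this height: the blind forecast of 55.0 kcal/mol for the barrier lies 40.2 kcal/mol under the calculated value. For the two sides the calculation gives a reaction energy of 19.8 kcal/mol. For the way back you have a reverse barrier of 75.4 kcal/mol above the separate products.

The answer: a barrier of 95.2 kcal/mol above the reactant at B3LYP-D3/TZVP; a reaction energy of 19.8 kcal/mol at B3LYP-D3/TZVP.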